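Read as drawn, the dipole `Cl[C:1]#[N+:4][O-:8]` carries a chlorine on C1 and a formally negative oxygen, O8, at its other end, with the formally positive N4 between them. The alkene `COC(=O)[C:7](Br)=[CH2:9]` has an unsubstituted methylene end, C9, while C7 bears both a bromine and the methyl ester group. In the product `COC(=O)[C@:7]1(Br)[O:8][N:4]=[C:1](Cl)[CH2:9]1` two new bonds appear: C1-C9 forms and O8-C7 forms. The reacting atoms make a ring of five atoms at the transition state, where the ester carbonyl is s-cis to the reacting C7-C9 double bond, and C7 becomes a stereocentre.

From the structures, the forecaster reasoned that the ester group on the alkene should speed the addition. It reasoned that the chlorine on C1 would let both frontier-orbital interactions contribute. The forecaster thought that the bromine on C7 and the nearby ester carbonyl of the s-cis path would cost something where O8 must bond. For the reaction energy, the forecaster argued that turning two pi bonds into two sigma bonds from an energy-rich dipole should release much energy. It expected the loss of conjugation between ester and alkene, and the substitution at C7, to take a part of that back.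

A convention is needed here: the level is ωB97M-V/def2-TZVP//B3LYP-D3(BJ)/def2-SVP in the gas phase and the energies are given in electronic energy, unless something else is named; a barrier is counted from the separated molecules. For the saddle point the calculation finds a barrier in electronic energy above the separated molecules at ωB97M-V/def2-TZVP//B3LYP-D3(BJ)/def2-SVP in the gas phase that comes to 7.1 kcal/mol. The blind forecast of 11.0 kcal/mol for the barrier in electronic energy above the separated molecules at ωB97M-V/def2-TZVP//B3LYP-D3(BJ)/def2-SVP in the gas phase came out 3.9 kcal/mol too high. The two sides of the step are separated by a reaction energy in electronic energy between the separate, relaxed molecules of the two sides at ωB97M-V/def2-TZVP//B3LYP-D3(BJ)/def2-SVP in the gas phase that comes to -60.3 kcal/mol. On the energy of reaction, the blind forecast of -42.0 kcal/mol for the reaction energy in electronic energy between the separate, relaxed molecules of the two sides at ωB97M-V/def2-TZVP//B3LYP-D3(BJ)/def2-SVP in the gas phase came out 18.3 kcal/mol too high.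

The same saddle point can be quoted in other kinds of energy. With the vibrational ground state included, going from electronic energy to electronic energy with zero-point energy at B3LYP-D3(BJ)/def2-SVP in the gas phase moves the barrier, counted from the separated molecules, by 0.7 kcal/mol, which counts as about the same. The enthalpy of activation is the difference in enthalpy between the transition state and the starting molecules, thermal terms included. The computed value is a barrier in enthalpy above the separated molecules at ωB97M-V/def2-TZVP//B3LYP-D3(BJ)/def2-SVP in the gas phase that comes to 7.0 kcal/mol. The next kind is the free energy, where the optimised structures yield a barrier in free energy (harmonic, 1 atm) above the separated molecules at ωB97M-V/def2-TZVP//B3LYP-D3(BJ)/def2-SVP in the gas phase that comes to 21.2 kcal/mol. Treating the low modes differently leads to a barrier in free energy (low modes after Grimme, 1 atm) above the separated molecules at ωB97M-V/def2-TZVP//B3LYP-D3(BJ)/def2-SVP in the gas phase that comes to 20.6 kcal/mol. Changing the standard state as well leaves a barrier in free energy (low modes after Grimme, 1 M) above the separated molecules at ωB97M-V/def2-TZVP//B3LYP-D3(BJ)/def2-SVP in the gas phase that comes to 18.7 kcal/mol.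

The level of theory is the next variable: keeping the structures of the saddle point and of the minima on both sides as B3LYP-D3(BJ)/def2-SVP gave them, the barrier in electronic energy above the separated molecules in the gas phase is 1.7 kcal/mol at B3LYP-D3(BJ)/def2-SVP, 6.8 kcal/mol at B3LYP/6-31G(d), 5.9 kcal/mol at M06-2X/6-31G(d), 2.3 kcal/mol at PBE0-D3(BJ)/def2-SVP and 7.1 kcal/mol at ωB97M-V/def2-TZVP. Against the level of the geometry, in electronic energy in the gas phase, the change from B3LYP-D3(BJ)/def2-SVP to B3LYP/6-31G(d)//B3LYP-D3(BJ)/def2-SVP raises the barrier, counted from the separated molecules, by 5.2 kcal/mol, and in electronic energy in the gas phase, the change from B3LYP-D3(BJ)/def2-SVP to M06-2X/6-31G(d)//B3LYP-D3(BJ)/def2-SVP raises the barrier, counted from the separated molecules, by 4.3 kcal/mol. For the remaining functional, in electronic energy in the gas phase, the change from B3LYP-D3(BJ)/def2-SVP to PBE0-D3(BJ)/def2-SVP//B3LYP-D3(BJ)/def2-SVP moves the barrier, counted from the separated molecules, by 0.6 kcal/mol, which counts as about the same.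

The continuum media come last. For acetonitrile, going from the gas phase to a conductor-like polarizable continuum model of acetonitrile at B3LYP-D3(BJ)/def2-SVP, in electronic energy, raises the barrier, counted from the separated molecules, by 1.1 kcal/mol, whereas going from the gas phase to the SMD (solvation model based on density) continuum model of acetonitrile at B3LYP-D3(BJ)/def2-SVP, in electronic energy, moves the barrier, counted from the separated molecules, by 0.0 kcal/mol, which counts as about the same. For toluene, going from the gas phase to a conductor-like polarizable continuum model of toluene at B3LYP-D3(BJ)/def2-SVP, in electronic energy, moves the barrier, counted from the separated molecules, by 0.6 kcal/mol, which counts as about the same, and going from the gas phase to the SMD (solvation model based on density) continuum model of toluene at B3LYP-D3(BJ)/def2-SVP, in electronic energy, moves the barrier, counted from the separated molecules, by 0.2 kcal/mol, which counts as about the same.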